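`[RhH:4]<-1(<-[CH2:5]=[CH:3]1CC1=C[C@]2(C(=O)[C@@H](C1=O)C(C)([C@@H](C2)O)C)O)(<-[P:2](C1CCCCC1)(C1CCCCC1)C1CCCCC1)(<-[C-]#[O+])<-[C-]#[O+]`

The organic partner is a bridged bicyclic diketone with two hydroxyl groups, and the terminal alkene on its side chain, C3-C5, is held side-on on Rh4, which also carries the hydride H4: `[RhH:4]<-1(<-[CH2:5]=[CH:3]1CC1=C[C@]2(C(=O)[C@@H](C1=O)C(C)([C@@H](C2)O)C)O)(<-[P:2](C1CCCCC1)(C1CCCCC1)C1CCCCC1)(<-[C-]#[O+])<-[C-]#[O+]>>[Rh:4](<-[C-]#[O+])(<-[C-]#[O+])(<-[P:2](C1CCCCC1)(C1CCCCC1)C1CCCCC1)[C@H:3](CC1=C[C@@]2(C[C@H](C([C@H](C1=O)C2=O)(C)C)O)O)[CH3:5]`. The step is a hydride shift from rhodium to the end carbon of a bound alkene. As drawn, C5-H4 forms, and Rh4-H4 and Rh4-C5 break. The source of the coordinates and energies is OrbMol v2, which is a neural network potential. The ligands on Rh4 at the start include tricyclohexylphosphine and two carbon monoxide ligands. At the start the alkene lies across the line from Rh4 to H4, so its turn is part of the climb.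

A blind forecast came first; it saw the drawing, the type of step and a note on the start, and no number. The forecaster read the start as a crowded hydride with a filled shell, the alkene side-on and the phosphine and carbonyls around it. It reasoned that the alkene first had to turn to bring C5 near H4 while the ligands shifted toward a squarer arrangement, and it counted that cost inside the barrier. Hydride transfer looked easy on rhodium, helped by carbonyls that left the metal electron-poor, but placing the substituted C3 with its large side chain beside the phosphine seemed to push the barrier a little above that of the linear path. For the product it pictured an unsaturated secondary alkyl, with the gained carbon-hydrogen and metal-carbon bonds roughly offsetting the lost alkene hold and metal-hydrogen bond, and with crowding limiting the drive downhill. It placed the saddle early to central, with the hydrogen still firmly on the metal, Rh4-H4 stretched only a little and C5-H4 still long.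

Now the calculation. OrbMol v2 aims to copy ωB97M-V/def2-TZVPD, and a small network taught at that level on like steps corrected its electronic energies. The figures below carry that correction. Gas-phase electronic energy is meant, counted from the starting form. The path passes a saddle point 11.3 kcal/mol above the start. The path began from one initial conformer. The forecast of 13.0 kcal/mol for the barrier lay 1.7 kcal/mol too high. The step ends 7.6 kcal/mol below its start. On the end minus the start the forecaster offered -3.0 kcal/mol, which is 4.6 kcal/mol too high.

Next, follow the hydrogen. Rh4-H4 moves from 1.56 Å in the starting form to 1.62 Å at the top of the barrier, and Rh4-C5 is 2.27 Å at the top of the barrier. The forecast of 1.63 Å for Rh4-H4 at the transition state ended up 0.01 Å too long. C5-H4 moves from 1.63 Å at the top of the barrier to 1.09 Å in the final form. The guess for C5-H4 at the saddle, 1.72 Å, turned out 0.09 Å too long. At the top of the barrier Rh4-C3 stands at 2.16 Å, and the angle C3-Rh4-H4 is 79° at the top of the barrier. C3-C5 goes from 1.39 Å in the starting form to 1.42 Å at the top of the barrier and to 1.53 Å in the final form.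

Keep these limits in your notes. Forms with the ligands rearranged were not computed. Zero-point energy is not part of the electronic energies, while a hydrogen moves in this step. This is a single step of the cycle, from a complex taken as already formed.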